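Start with the groups around the moving bond, and read them off this substituted quinoline, which carries a dichlorophenyl ring on its nitrogen-bearing half and a dimethylamino group on its benzene half: `CN(c1cc2n[c:1]([c:5](-[c:2]3[c:4]([Cl:9])cc(c[cH:7]3)Cl)[cH:6]c2cc1)[NH2:3])C` The moving part is C2-C5, the single bond from phenyl carbon C2 to quinoline carbon C5. Of the four atoms beside the axis, C1 bears an amino group, C6 bears a hydrogen, C4 bears a chlorine and C7 bears a hydrogen. What does the motion do? The step is a turn about the bond linking two aromatic rings, through the flat form. In the flat form C4 lines up with C6, and C7 with C1. A second flat form, C4 beside C1, was left out. Where do the numbers in this account come from? Structures and energies were produced by a neural network potential, OrbMol v2.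

The forecaster, with only the drawing and the motion in hand, read the biaryl as effectively substituted at both edges, with one large group on each ring. This passage was judged the cheaper of the two, with the chlorine on C4 pushing against H6 and H7 pushing against the amino group on C1, as the alternative pressed chlorine straight against the amino group. The chlorine contact was thought to cost the most, and the amino contact to be softer, as the nitrogen could pyramidalise and turn its hydrogens away. The central bond could stretch and the rings could splay and buckle, which was taken to relieve part of the load. Conjugation regained in the flat form, helped by donation from the amino and dimethylamino groups, was granted only a small offset, while the loss of a weak attraction between the amino hydrogen and the aryl ring or chlorine pushed the other way. From these reasons the forecaster settled on a moderate barrier and a start strongly twisted yet short of perpendicular, with some conjugation kept and a mild amino contact.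

What did the calculation find? The twist about C2-C5 is about 65° before the turn, 7° at the saddle and about 75° after the turn. The forecast of 68° for the twist at the start was about 3° too wide. What does the saddle point look like? Where C4 passes C6, the nearest approach is Cl9···H6 at 2.27 Å. Where C7 passes C1, the nearest approach is H7···H3 at 1.84 Å. The angle C2-C5-C1 reads 125° at the saddle, against 121° before the turn and 121° after the turn. Before the turn C2-C5 is 1.48 Å, at the saddle point 1.50 Å, after the turn 1.49 Å. Numbers mean gas-phase electronic energy, measured from the first minimum, except where stated. The turn passes through a saddle point 16.4 kcal/mol above the start in electronic energy. One initial conformer underlies the barrier. The forecast of 12.0 kcal/mol for the barrier in electronic energy lay 4.4 kcal/mol too low. The calculation also gives a free energy barrier of 17.9 kcal/mol at 298 K (low modes after Grimme). And the two ends? End minus start comes to 0.1 kcal/mol in electronic energy, and the two count as level. In free energy at 298 K the end lies at -0.2 kcal/mol against the start. What stands behind these energies? The potential imitates ωB97M-V with def2-TZVPD.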